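Let us start with what is drawn. The diene `[CH2:2]=[CH:8][C:7](=[CH2:6])F` carries a fluorine on C7, an inner carbon, and its two ends C2 and C6 are plain methylene groups. The other molecule, `O=C/[CH:9]=[CH:1]/c1ccco1`, has an aldehyde group on C9 and a furyl ring on C1. Two bonds must form, C2-C1 and C6-C9, and the reacting atoms close a ring of six at an endo transition state, with the aldehyde's carbonyl group s-cis to the C9-C1 double bond. In the product, `O=C[C@H:9]1[CH2:6][C:7](F)=[CH:8][CH2:2][C@@H:1]1c1ccco1`, C8-C7 rises to a double bond, while C2-C8, C7-C6 and C9-C1 drop to single bonds, and the fluorine stays on C7.

How high should the climb be? The forecaster reasoned that the aldehyde on C9 would ease the addition. It thought that the furyl ring on C1 would feed electron density back into the alkene and take away part of that help. The fluorine was expected to disturb the diene only weakly. For the reaction energy, the forecaster argued that exchanging two pi bonds for two sigma bonds should release a lot of energy, and that the loss of conjugation of the alkene with the aldehyde and the furyl ring should trim the release.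

Now we need a convention: energies are given in electronic energy at ωB97M-V/def2-TZVP//B3LYP-D3(BJ)/def2-SVP in the gas phase, unless something else is named, and a barrier is counted from the separated molecules. For this saddle point the calculation finds a barrier in electronic energy above the separated molecules at ωB97M-V/def2-TZVP//B3LYP-D3(BJ)/def2-SVP in the gas phase that comes to 19.9 kcal/mol. On the height of the climb, the blind forecast of 18.0 kcal/mol for the barrier in electronic energy above the separated molecules at ωB97M-V/def2-TZVP//B3LYP-D3(BJ)/def2-SVP in the gas phase was 1.9 kcal/mol too low, which counts as a hit. The blind forecast of -35.0 kcal/mol for the reaction energy in electronic energy between the separate, relaxed molecules of the two sides at ωB97M-V/def2-TZVP//B3LYP-D3(BJ)/def2-SVP in the gas phase was 5.8 kcal/mol too high.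

That is one number for the barrier, and we can write others for the same saddle point. Zero-point energy is the vibrational energy that a molecule keeps even in its lowest state. Including it, going from electronic energy to electronic energy with zero-point energy at B3LYP-D3(BJ)/def2-SVP in the gas phase raises the barrier, counted from the separated molecules, by 1.5 kcal/mol. Next on the board is the enthalpy: going from electronic energy to enthalpy at B3LYP-D3(BJ)/def2-SVP in the gas phase moves the barrier, counted from the separated molecules, by 0.8 kcal/mol, which counts as about the same. Then comes the free energy, where going from electronic energy to free energy (harmonic, 1 atm) at B3LYP-D3(BJ)/def2-SVP in the gas phase raises the barrier, counted from the separated molecules, by 14.9 kcal/mol. With the other treatment of the low modes we get a barrier in free energy (low modes after Grimme, 1 atm) above the separated molecules at ωB97M-V/def2-TZVP//B3LYP-D3(BJ)/def2-SVP in the gas phase that comes to 35.5 kcal/mol. Finally we change the standard state of the harmonic value, and we write down a barrier in free energy (harmonic, 1 M) above the separated molecules at ωB97M-V/def2-TZVP//B3LYP-D3(BJ)/def2-SVP in the gas phase that comes to 33.0 kcal/mol.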